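For the step `COC(=O)[C@H]1[C@H](C(F)(F)F)[C@@H:5]2[C:8](=O)[O:2][C@H:1]1[CH:7]=[CH:6]2>>O=[C:8]=[O:2].COC(=O)[C@H]1[C@H](C(F)(F)F)[CH:5]=[CH:6][CH:7]=[CH:1]1`, how far along its path does the saddle point lie, how does that go with the reaction energy inside the class and from class to class, and does this step go with its class?

C5-C8 and C1-O2 are the bonds to be broken, and no bond is made between atoms that were apart. As drawn, from left to right, this step is a retro-Diels-Alder loss of carbon dioxide from the bicyclic adduct of a 2-pyrone and an alkene.

The reactant `COC(=O)[C@H]1[C@H](C(F)(F)F)[C@H:5]2[CH:6]=[CH:7][C@@H:1]1[O:2][C:8]2=O` is a bicycle with two bridgehead carbons, C1 and C5, each carrying one hydrogen. Three bridges of two atoms each run between these bridgeheads. The first is the carbon-carbon double bond between C6 and C7, with C6 bonded to C5 and C7 bonded to C1. The second is the carbonyl carbon C8, bonded to C5, and the oxygen O2, bonded to C1; C8 and O2 are bonded to each other, and C8 also bears a doubly bound oxygen. The third is a pair of saturated carbons, each with one hydrogen. The one bonded to C5 bears the trifluoromethyl group, and the one bonded to C1 bears the ester group. So each bridgehead has one substituted carbon as its neighbour: C5 the carbon with the trifluoromethyl group, C1 the carbon with the ester group.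

The two bonds to be broken are of different kinds: C5-C8 joins two carbons, and C1-O2 joins a carbon to an oxygen. Cutting both frees the whole bridge of C8 and O2, which leaves as carbon dioxide, `O=[C:8]=[O:2]`. In that molecule O2-C8 rises to a double bond, and C8 carries two double bonds to oxygen. The remaining atoms make up the six-membered ring of the cyclohexadiene `COC(=O)[C@@H]1[CH:1]=[CH:7][CH:6]=[CH:5][C@H]1C(F)(F)F`. In this ring C5-C6 rises to a double bond, C7-C1 rises to a double bond, and C6-C7 drops to a single bond. The diene thus runs through C5, C6, C7 and C1, and its two ends are the former bridgeheads. The two substituted carbons stay saturated, keep their groups and stand side by side in the ring, each next to one end of the diene.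

Counted from the minimum at the reactant end of the path, the energies are electronic, at B3LYP-D3(BJ)/def2-SVP in the gas phase; how far a bond has come is measured by the share made of its change in Wiberg bond order from end to end of the path. The barrier comes to 32.9 kcal/mol, the reaction energy to -9.2 kcal/mol. The saddle point has C5-C8 at 1.80 Å (bond order 0.58) and C1-O2 at 2.16 Å (bond order 0.28). The 246 steps of its class, computed alike, have a median of 54% for how far the two breaking bonds have come at the saddle point, and eight of ten lie between 53% and 55%; here it is 53% on the mean: this step lies at the lower edge of that span, within a point of its end. These steps split at their median reaction energy, -9.5 kcal/mol: the more downhill half has its saddle points at a median of 54%, the other half at 54%: within a point of each other: in this class the two halves do not part; this step is of the less downhill half. Three classes computed alike, in the order of their median reaction energies, each with that median and with the median of how far the bonds have come at its saddle points: 372 steps of the kind a retro-Diels-Alder loss of carbon dioxide from the bicyclic adduct of a 2-pyrone and an alkyne: -53.4 kcal/mol, 39%; this step's own class, 246 steps: -9.5 kcal/mol, 54%; 117 steps of the kind a four-centre beta-elimination of a 2-substituted ethylsilane: -7.2 kcal/mol, 54%. Over the steps of this step's class the bond in C5-C8's place is the further along at the saddle point in 0 of every 100, the one in C1-O2's place in 100; in 0 the two are level or no call can be made; in this step C1-O2 is the further along. Eight of ten or more of the steps of this step's class keep within one point of its median; allow for as much on a next step of the class. With the geometries unchanged, a better level, ωB97M-V/def2-TZVP, gives this step a barrier of 39.9 kcal/mol.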